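The isobutyl member: `[CH2:1]=[N+:6]=[N-:8].CC(C)C[C:7]1=[CH:4]CCC1>>CC(C)C[C@:7]12CCC[C@H:4]1[CH2:1][N:6]=[N:8]2`. The tert-butyl member: `[CH2:1]=[N+:6]=[N-:8].CC(C)(C)[C:7]1=[CH:4]CCC1>>CC(C)(C)[C@:7]12CCC[C@H:4]1[CH2:1][N:6]=[N:8]2`.

The pair shown is made of two reactions of a single class: each time, from left to right as drawn, a 1,3-dipolar cycloaddition of a diazo compound to an alkene.

Same in both members: the left-hand side holds two molecules, and one of them is diazomethane, a chain of C1, N6 and N8 with C1 the methylene carbon, N6 carrying the formal plus charge and N8 the formal minus charge. The other molecule is a cyclopentene, a carbon ring of five atoms with its double bond between C4 and C7; C4 bears one hydrogen. The right-hand side holds one bicyclic molecule. For both members the drawing has two new bonds, C1-C4 and N8-C7. C4-C7 drops to a single bond, C1-N6 drops to a single bond, and the formal charges on N6 and N8 are gone. C1, N6, N8, C7 and C4 now form a second ring of five atoms, fused to the carbon ring along C4-C7. The one group changed is the substituent on C7, and it sits on that atom on each side: on an alkene carbon on the left-hand side, on a ring-fusion carbon bonded to N8 on the right-hand side. In the isobutyl member it is joined to C7 through a methylene; in the tert-butyl member it is joined through a carbon that carries three methyl groups.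

The four reaction energies are computed at B3LYP-D3(BJ)/def2-SVP for the gas phase; neither kind of energy has structures of its own: structures and harmonic frequencies are those of B3LYP-D3(BJ)/def2-SVP; either member's reaction energy is a difference between the separate, relaxed molecules of the two sides: right-hand side less left-hand side; lower means more negative or less positive, and a lower member is named only where the two differ by more than 1.0 kcal/mol; free energy is meant at 298.15 K, with each molecule as an ideal gas at 1 atm; two molecules end as one in both reactions: translation and rotation are given up for vibration, a loss of entropy that the free energy counts and the electronic energy does not.

In electronic energy the reaction energy of the isobutyl member is -34.7 kcal/mol and that of the tert-butyl member -36.3 kcal/mol, so that the tert-butyl member lies 1.6 kcal/mol lower.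

For the reaction energy in free energy the calculation returns -16.2 kcal/mol for the isobutyl member and -17.5 kcal/mol for the tert-butyl member: the tert-butyl member is lower in reaction energy by 1.3 kcal/mol.

Run the tert-butyl member's reaction forwards and the isobutyl member's backwards, on paper: the energy of that exchange is the tert-butyl member's reaction energy less the isobutyl member's.

From electronic energy to free energy, +18.5 kcal/mol is the shift of the isobutyl member's reaction energy and +18.8 kcal/mol that of the tert-butyl member's: the difference goes from -1.6 kcal/mol to -1.3 kcal/mol, a change of 0.3 kcal/mol.

In this class, where 134 pairs of 154 reactions are counted, by size, reaction energies shift by 17.9 kcal/mol in the median and differences change by 0.4 kcal/mol; eight in ten differences change by no more than 0.8 kcal/mol; of 94 pairs with a lower member in electronic energy, that member is still the lower in free energy in 83, the other one in none, and the call is too close in 11; this pair is one of the pairs counted for the class.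

Looking ahead to the next pair of this class, the difference in electronic energy is kept as the estimate in free energy, with 0.8 kcal/mol either way covering eight cases out of ten; of the 94 ranked pairs the ranking survives in 83; single reaction energies are shifted at least twice as much, 17.9 kcal/mol against 0.4 kcal/mol in the median; the counts compare one setting with the other and give no verdict on the harmonic treatment.

This pair: a change of 0.3 kcal/mol in the difference, within the 0.8 kcal/mol that covers eight pairs in ten; the tert-butyl member stays the lower member, in electronic energy and in free energy.

How often such an estimate holds was counted on some computed cases of the class; for further cases it may hold less often.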